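Look at the two starting materials, `C[C:9]([C:1](=[O:4])[OH:3])=[C:8](N)N` and `N[C:8](N)=[C:9](N)[C:1](=[O:4])[OH:3]`, and find the one place where they part company. It is the group on C9, a methyl group in one member and an amino group in the other. Everything else is drawn the same way. Where does C9 sit relative to the action? It is bonded to both C1 and C8, the two carbons between which the hydroxyl oxygen O3 travels. Here is the step with its labels for the methyl member: `C[C:9]([C:1](=[O:4])[OH:3])=[C:8](N)N>>C[C:9](=[C:1]=[O:4])[C:8](N)(N)[OH:3]`. You can read the events off the drawing. C1-O3 breaks. C8-O3 forms. C8-C9 drops to a single bond, and C1-C9 rises to a double bond. The reacting atoms C1, O3, C8 and C9 close a ring of four atoms at the transition state.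

What do you want to know now? How high is the climb in each member, and what does the exchange on C9 do to it? A word on conventions comes before any energy: the level is ωB97M-V/def2-TZVP//B3LYP-D3(BJ)/def2-SVP in the gas phase and the energies are given in electronic energy, unless something else is named; a barrier is counted from the minimum at the reactant end of the path. With that settled, the calculation gives a clear answer: from the methyl member to the amino member the barrier in electronic energy above the minimum at the reactant end of the path at ωB97M-V/def2-TZVP//B3LYP-D3(BJ)/def2-SVP in the gas phase goes up by 5.9 kcal/mol, from 51.9 kcal/mol to 57.8 kcal/mol.

Now go to the saddle points themselves. O3 is held between two carbons, and you can ask how long each of its two contacts is. For the methyl member the calculation finds that C8-O3 at the transition state of the methyl member, 1.82 Å, and C1-O3, 1.81 Å, are about the same. For the amino member it finds that C1-O3 at the transition state of the amino member, 1.84 Å, is longer than C8-O3, 1.80 Å. Where along the path do these points lie? The calculation says that the transition state is central in both members.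

Next come the charges, and you need to know what they mean here: the bond orders are of Wiberg's kind, in the IAO basis and the charges are IAO charges, at B3LYP-D3(BJ)/def2-SVP. Set side by side, the two members are about the same in the C8-O3 distance, the C1-O3 distance, the charge on C8 and the charge on O3, all at the transition state. What about C1, the carbon that O3 leaves? There the calculation finds that the charge on C1 at the transition state of the methyl member, 0.42 e, is more positive than that at the transition state of the amino member, 0.39 e.

One question is left: where does the step end? According to the calculation, the reaction energy in electronic energy between the minima at the two ends of the path at ωB97M-V/def2-TZVP//B3LYP-D3(BJ)/def2-SVP in the gas phase for the amino member, 44.4 kcal/mol, is higher than that for the methyl member, 34.3 kcal/mol.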